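`C[n:3]1[n:8][n:1][c:2](-c2ccc(Cl)o2)[n:7]1`

The bonds that have to break are C2-N1 and N3-N8, in the reaction `C[n:3]1[n:8][n:1][c:2](-c2ccc(Cl)o2)[n:7]1>>C[N-:3][N+:7]#[C:2]c1ccc(Cl)o1.[N:8]#[N:1]`.

The step drawn here, read from left to right, is a loss of dinitrogen from a 2-substituted tetrazole to a nitrile imine.

What is the molecule on the left? It is a tetrazole, a five-membered ring of four nitrogens and one carbon. Round the ring the atoms run N3, N8, N1, C2, N7, and N7 is bonded back to N3. A methyl group stands on N3. C2 carries a furan ring, joined through a ring carbon next to the furan oxygen; the other carbon next to that oxygen bears a chlorine.

What stands on the right? Two molecules. One is dinitrogen, N8 and N1 joined by a triple bond. The other is the nitrile imine: the furan ring on C2, a triple bond from C2 to N7, a single bond from N7 to N3, and the methyl group on N3. N7 bears a formal positive charge and N3 a formal negative one.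

Which bonds are new? With C2-N1 and N3-N8 gone, the ring is open. No pair of atoms gains a new link: what is new on the product side is the two triple bonds, C2-N7 and N8-N1, each between atoms that are neighbours in the ring.

The geometries come from B3LYP-D3(BJ)/def2-SVP and stay the same at both levels; a reaction energy is the difference between the separate, relaxed molecules of the two sides; all energies are electronic energies in the gas phase.

This step's reaction energy reads 21.8 kcal/mol at M06-2X/def2-TZVP and 24.9 kcal/mol at ωB97M-V/def2-TZVP: the reaction energy shifts by +3.1 kcal/mol.

Within the class, over 274 counted steps, the median shift is +3.6 kcal/mol and eight of ten fall between +3.0 kcal/mol and +5.4 kcal/mol; this step is among those counted and lies inside that span.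

Given a further step of the class, the reaction energy at ωB97M-V/def2-TZVP is estimated as the one at M06-2X/def2-TZVP plus 3.6 kcal/mol, usually to within 1.8 kcal/mol (how far the span above reaches from its median); the margin is on the shift between the two levels alone, not on how accurate either level is.

For this step the rule yields 21.8 kcal/mol plus 3.6 kcal/mol, that is 25.4 kcal/mol; the value computed at ωB97M-V/def2-TZVP is 24.9 kcal/mol, a gap of 0.5 kcal/mol, inside the margin.

How often such an estimate holds was counted on some computed cases of the class; for further cases it may hold less often.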